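Start with the two molecules as drawn. The cyanomethyl member is `[CH2-:1][S@@+:8](C)[CH2:3][CH:9](CC#N)CC#N`: the carbanion carbon C1 sits on a positive sulfur, S8, which also holds a methyl group and the methylene carbon C3. C3 is joined to C9, and C9 carries one hydrogen, H9, and two cyanomethyl arms. The 2-furyl member, `[CH2-:1][S@@+:8](C)[CH2:3][CH:9](c1ccco1)c1ccco1`, carries two 2-furyl rings on C9 in place of those arms. The reaction, drawn for the cyanomethyl member, is `C[S@+:8]([CH2-:1])[CH2:3][CH:9](CC#N)CC#N>>C[S:8][CH3:1].N#CC[C:9](CC#N)=[CH2:3]`. H9 moves from C9 to C1: H9-C1 forms and H9-C9 breaks. C3-S8 breaks as well, and the sulfur leaves in a neutral sulfide. C9-C3 rises to a double bond. The group that varies therefore stands directly on a reacting atom, the carbon that gives up H9.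

The forecaster reasoned that C9 would build up carbanion character with the loss of H9 and double-bond character with the loosening of C3-S8. The forecaster argued that a 2-furyl ring directly on C9 would help on both counts. It reasoned that the ring would spread out the negative charge and would conjugate with the forming alkene. It expected a doubly conjugated alkene from the 2-furyl member and an unconjugated one from the cyanomethyl member. The forecaster thought that cyano groups one carbon away from C9 could act only by a remote inductive pull. The forecaster concluded that the 2-furyl member should have the lower barrier by a clear margin.

Here the level is ωB97M-V/def2-TZVP//B3LYP-D3(BJ)/def2-SVP in the gas phase, energies are told in electronic energy and a barrier is measured from the reactant at its lowest located minimum, save where something else is named. The blind forecast that the 2-furyl member would have the lower barrier holds: the barrier in electronic energy above the reactant at its lowest located minimum at ωB97M-V/def2-TZVP//B3LYP-D3(BJ)/def2-SVP in the gas phase for the cyanomethyl member, 15.4 kcal/mol, is higher than that for the 2-furyl member, 9.6 kcal/mol. As for the size of the gap, the blind forecast of 3.0 kcal/mol for the gap by which the 2-furyl member would lie below the other, both barriers taken in electronic energy above the reactant at its lowest located minimum at ωB97M-V/def2-TZVP//B3LYP-D3(BJ)/def2-SVP in the gas phase, came out 2.8 kcal/mol too small. Put as one figure, the barrier in electronic energy above the reactant at its lowest located minimum at ωB97M-V/def2-TZVP//B3LYP-D3(BJ)/def2-SVP in the gas phase of the cyanomethyl member lies 5.8 kcal/mol above that of the 2-furyl member. Beside these stands a second pair of barriers: the barrier in electronic energy above the reactant at its lowest located minimum at B3LYP-D3(BJ)/def2-SVP in the gas phase for the cyanomethyl member, 6.1 kcal/mol, is higher than that for the 2-furyl member, 4.0 kcal/mol.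

Now the transition states, bond by bond. The bond orders are of Wiberg's kind, in the IAO basis, at B3LYP-D3(BJ)/def2-SVP. Begin at C9, where the group was changed, with the bond that H9 is leaving, and go on to the bond that H9 is making. The two members are about the same in the H9-C9 distance, the share of its change in bond order that H9-C1 has made and the share of its change in bond order that H9-C9 has made, all at the transition state. The new bond to the hydrogen still has a distance of its own to show: H9-C1 at the transition state of the cyanomethyl member, 1.62 Å, is shorter than that bond at the transition state of the 2-furyl member, 1.66 Å. Around the hydrogen itself, H9-C9 at the transition state of the 2-furyl member, 1.24 Å, is shorter than H9-C1, 1.66 Å, and H9-C9 at the transition state of the cyanomethyl member, 1.25 Å, is shorter than H9-C1, 1.62 Å.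

That leaves the bond that frees the sulfide. C3-S8 at the transition state of the 2-furyl member, 2.15 Å, is shorter than that bond at the transition state of the cyanomethyl member, 2.31 Å. In terms of bond order, the share of its change in bond order that C3-S8 has made at the transition state of the 2-furyl member, 20%, is smaller than that at the transition state of the cyanomethyl member, 32%. For the balance among the bonds inside each member, H9-C1, H9-C9 and C3-S8 are about equally far along at the transition state of the cyanomethyl member, while at the transition state of the 2-furyl member, H9-C9 and H9-C1 are about equally far along. On the place of the saddle point along the path, the transition state is early in both members. The step ends with the sulfide and the alkene apart, and the reaction energy in electronic energy between the separate, relaxed molecules of the two sides at ωB97M-V/def2-TZVP//B3LYP-D3(BJ)/def2-SVP in the gas phase for the 2-furyl member, -35.6 kcal/mol, is lower than that for the cyanomethyl member, -26.7 kcal/mol.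

How does the barrier go with the C3-S8 distance at the transition state in this pair?

In this pair the lower barrier in electronic energy above the reactant at its lowest located minimum at ωB97M-V/def2-TZVP//B3LYP-D3(BJ)/def2-SVP in the gas phase goes with the shorter C3-S8 distance at the transition state.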